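Start with the two partners as you see them drawn. In `C[S:9]Cc1c(F)c(F)c(F)c(F)c1F`, S9 carries a methyl group on one side and a methylene group on the other, and that methylene group holds a benzene ring with five fluorine atoms on it. In `C=C[CH2:6][Br:1]`, C6 is a methylene carbon with Br1 on it, and next to C6 stands a vinyl group with its carbon-carbon double bond.

Now put both sides of the change in front of you: `C[S:9]Cc1c(F)c(F)c(F)c(F)c1F.C=C[CH2:6][Br:1]>>C=C[CH2:6][S@@+:9](C)Cc1c(F)c(F)c(F)c(F)c1F.[Br-:1]`. As drawn, from left to right, this step is a bimolecular alkylation of a sulfide by an alkyl halide to a sulfonium salt. Compare left and right and you can read off what has to happen. S9-C6 forms and C6-Br1 breaks. The other bonds stand as drawn on both sides, the double bond and the fluorinated ring included. On the right, S9 bears three carbon groups and a formal positive charge, and Br1 stands alone as bromide with a formal negative charge.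

That leaves three things open for you. Where on the path does the transition state lie? How high is the barrier? And do the two bonds change together, or one after the other? We will follow the path from the reactant end to the product end and take each in turn.

Keep in mind that energies are given in electronic energy at B3LYP-D3(BJ)/ma-def2-SVP (with p functions on hydrogen) in a conductor-like polarizable continuum model of acetonitrile, unless something else is named, and a barrier is counted from the complex of the two partners; the geometries were optimised in that medium too. Note as well that bond orders are Wiberg bond orders in the IAO basis.

Take the two bonds at C6, S9-C6 and C6-Br1: in the calculation, at 25% of the stretch of the path in which the bonds change the electronic energy at B3LYP-D3(BJ)/ma-def2-SVP (with p functions on hydrogen) in a conductor-like polarizable continuum model of acetonitrile is 9.5 kcal/mol above the complex of the two partners, with S9-C6 at 2.88 Å (bond order 0.11), C6-Br1 at 2.39 Å (0.63).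

Where does the transition state lie? The transition state lies at 53% of the stretch of the path in which the bonds change. And how high is it? The calculation finds a 12.9 kcal/mol barrier in electronic energy above the complex of the two partners at B3LYP-D3(BJ)/ma-def2-SVP (with p functions on hydrogen) in a conductor-like polarizable continuum model of acetonitrile. Beside it stands a 20.6 kcal/mol barrier in electronic energy above the complex of the two partners at ωB97M-V/def2-TZVP//B3LYP-D3(BJ)/ma-def2-SVP (with p functions on hydrogen) in a conductor-like polarizable continuum model of acetonitrile.

Do the bonds change together, or one after the other? Along the path S9-C6 lags behind C6-Br1. Bond by bond, C6-Br1 is half changed at 40% of the stretch of the path in which the bonds change, and S9-C6 is half changed at 64% of that stretch.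

Now look again at S9-C6 and C6-Br1, this time on the far side of the transition state. There, at 97% of the stretch of the path in which the bonds change the electronic energy at B3LYP-D3(BJ)/ma-def2-SVP (with p functions on hydrogen) in a conductor-like polarizable continuum model of acetonitrile is 3.3 kcal/mol above the complex of the two partners, with S9-C6 at 2.00 Å (bond order 0.84), C6-Br1 at 3.15 Å (0.04). At 97% of that stretch the path is not yet at its end: the energy there lies 8.3 kcal/mol above the minimum at the product end of the path. Overall, the step has a reaction energy in electronic energy between the minima at the two ends of the path at B3LYP-D3(BJ)/ma-def2-SVP (with p functions on hydrogen) in a conductor-like polarizable continuum model of acetonitrile that comes to -5.0 kcal/mol.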